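Student: Which bonds have to be made and broken to get from this azide to the product, and what is each molecule?

Tutor: Here is the step as drawn: `CC(=O)c1cs[c:9]([N:7]=[N+:4]=[N-:3])[n:5]1>>CC(=O)c1cs[c:9]2[n:7][n:4][n:3][n:5]12`.

As drawn, from left to right, this step is an azide-tetrazole ring closure.

The bond to be made is N5-N3, and the drawing shows no bond that breaks. On the left stands a five-membered thiazole ring of sulfur, C9, N5 and two further carbons. The ring carbon bonded to N5 carries an acetyl group, and C9, bonded to the ring sulfur, carries the azide chain: N7 on C9, N4 on N7, and N3 at the end. N4 bears a formal positive charge and N3 a formal negative one. On the right stands a bicyclic molecule: the thiazole ring shares C9-N5 with a second five-membered ring, a tetrazole of C9, N7, N4, N3 and N5. Its four nitrogens form an unbroken row from N7 round to N5, and the formal charges are gone. Written with localised bonds, C9-N5 and N7-N4 drop to single bonds and C9-N7 rises to a double bond. N5 has two neighbours on the left and three on the right, N3 being the new one.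

Reaction energies are differences between the reactant and the product, each at its lowest located minimum; electronic energies in the gas phase are used throughout; the two levels differ in how the energy is computed, not in the structures: the geometries are those of B3LYP-D3(BJ)/def2-SVP.

This step's reaction energy is 7.8 kcal/mol at B3LYP-D3(BJ)/def2-SVP and 1.5 kcal/mol at ωB97M-V/def2-TZVP; the shift is -6.3 kcal/mol.

In this class, with 401 steps counted, the median shift is -5.7 kcal/mol and eight of ten fall between -6.2 kcal/mol and -5.1 kcal/mol; this step is among those counted and lies under that span.

As to a further step of the class, take 5.7 kcal/mol off the value at B3LYP-D3(BJ)/def2-SVP, and the result estimates that step's reaction energy at ωB97M-V/def2-TZVP, give or take 0.6 kcal/mol (how far that span reaches from its median); that margin is on the change of level alone.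

Applied to this step, the rule turns 7.8 kcal/mol into 2.1 kcal/mol (less 5.7 kcal/mol), against 1.5 kcal/mol at ωB97M-V/def2-TZVP, a gap of 0.6 kcal/mol, inside the margin; a step beyond the span's end nearer the median can still lie inside the margin, which is the span's longer side.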